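Which bonds have to be made and broken in `CC(C)/[CH:3]=[S+:5]/[O-:4].C[C:7]#[C:9]c1cccnc1>>CC(C)[C@H:3]1[S:5][O:4][C:9](c2cccnc2)=[C:7]1C`? C3-C7 and O4-C9 are the two new bonds. No bond is broken outright: C3-S5 drops to a single bond, and C7-C9, a triple bond in the alkyne, is a double bond in the product. S5-O4 is drawn as a single bond on both sides.

Which atoms meet which? The sulfur partner brings a row of three atoms: C3, S5 and O4. C3 carries one hydrogen and the isopropyl group and is double-bonded to S5; S5 bears the formal positive charge and O4 the formal negative one. The alkyne brings two atoms: C7 with its methyl group, and C9 with a six-membered ring that holds one nitrogen, joined through the ring carbon two bonds from the nitrogen. The two ends of the row take up the alkyne: C3 bonds to the methyl-bearing C7, and O4 to the ring-bearing C9.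

What does the product look like? C3, S5, O4, C9 and C7 make a ring of five atoms, with S5 and O4 as neighbours in it. The formal charges are gone. The one double bond of the ring is C7-C9, so the methyl group and the nitrogen-containing ring stand on its two carbons. C3 is a saturated ring carbon bearing hydrogen, the isopropyl group, S5 and C7, and the product is drawn as one enantiomer at this stereocentre.

How do the partners get there? C3-C7 and O4-C9 form in the same step, through one transition state, and at it the reacting atoms form a ring of five atoms. The nitrogen on C9's ring, the methyl group and the isopropyl group are not among the atoms whose bonds change.

Each number in a solvent rests on single points at the gas-phase geometries, in electronic energy at B3LYP-D3(BJ)/def2-SVP, and is set against the gas phase; the barrier is counted from the complex of the two partners; up to 0.5 kcal/mol counts as about the same. The calculation finds a barrier of 20.6 kcal/mol in the gas phase for this step.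

The conductor-like model raises the barrier by 1.5 kcal/mol in acetonitrile and raises it by 0.8 kcal/mol in toluene. SMD raises the barrier by 1.2 kcal/mol in acetonitrile and raises it by 0.7 kcal/mol in toluene.

For each solvent the two continuum models, the conductor-like one and SMD, give barriers within 0.5 kcal/mol of each other.

The charges are IAO charges. The labelled atoms are C3, S5 and O4 of the sulfur partner and C7 and C9 of the alkyne; at them C3-C7 and O4-C9 form, C3-S5 drops to a single bond, and C7-C9 is a triple bond in the alkyne and a double bond in the product.

Signs aside, the labelled atoms bear 0.41 e less charge at the transition state than at the reactant end of the path. Take 100 steps computed alike whose labelled atoms bear over 0.10 e less charge, signs aside, at the transition state: acetonitrile in the conductor-like model lowers the barrier in 31 of them, leaves it about the same in 36 and raises it in 33; this step is among the 33 with the higher barrier; in SMD acetonitrile raises this step's barrier. On the same geometries the more reliable ωB97M-V/def2-TZVP gives this step a gas-phase barrier of 27.6 kcal/mol.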